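The question: for the step `FC(F)c1cccc[n:5]1.C[C:7](=[O:1])[O:4][OH:3]>>FC(F)c1cccc[n+:5]1[O-:3].C[C:7]([OH:1])=[O:4]`, which bonds change, and where does the shift of its barrier stand in its class? The step drawn here, read from left to right, is an oxidation of a pyridine at nitrogen to its N-oxide by a peracid.

N5-O3 and H3-O1 have to form, while O3-H3 and O3-O4 have to break. The pyridine is a six-membered ring in which N5 is bonded to two ring carbons; one of them bears a difluoromethyl group and the other bears a hydrogen. The peracid is peracetic acid: the carbon C7 bears a methyl group, is double-bonded to O1 and single-bonded to O4, and O4 is joined to O3, which carries H3. In the step, O3 passes from O4 to N5, and H3 passes from O3 to O1. At C7, C7-O1 drops to a single bond and O4-C7 rises to a double bond. One product has a formal positive charge on N5 and a formal negative charge on O3, the oxygen now bonded to it; the other product is acetic acid, with O4 as its carbonyl oxygen and O1 as its hydroxyl oxygen.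

The barriers told here are electronic energies, all at B3LYP-D3(BJ)/def2-SVP; no structure was relaxed in a solvent model: each such model acts on the gas-phase geometries as they are; barriers are heights above the separated molecules. This step's barrier stands at 13.6 kcal/mol in the gas phase and at 9.5 kcal/mol in a conductor-like polarizable continuum model of acetonitrile; the shift with the change of medium is -4.1 kcal/mol. Taking the 56 counted steps of the class together, the median of the shifts is -4.6 kcal/mol, and -5.3 kcal/mol to -3.6 kcal/mol is the span of eight in ten; this step belongs to those counted and lies within that span. Where a further step of this class comes in, take 4.6 kcal/mol off the value in the gas phase, and the result estimates that step's barrier in the conductor-like model of acetonitrile; the margin on that is 1.0 kcal/mol, the span's greatest distance from the median; the margin tells how well the one medium's barrier can stand in for the other's, nothing on the continuum model's accuracy. Taking this step as the case, 13.6 kcal/mol less 4.6 kcal/mol is 9.0 kcal/mol, and the calculation in the conductor-like model of acetonitrile has 9.5 kcal/mol, and that leaves 0.5 kcal/mol, inside the margin; without the 4.6 kcal/mol of the rule the gap is 4.1 kcal/mol. B3LYP-D3(BJ)/def2-SVP puts this step's gas-phase barrier too low: on the same geometries ωB97M-V/def2-TZVP gives 24.7 kcal/mol.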